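The one bond to be made in `CC[C+:2]([CH:8]=[CH2:6])[C:3](OC)=[CH2:9]>>CC[C:2]1=[C:3](OC)[CH2:9][CH2:6][CH+:8]1` is C6-C9, and no bond is drawn as broken outright. As drawn, from left to right, this step is a 4 pi electrocyclic ring closure of a pentadienyl cation. The carbon chain of the cation runs from C9 through C3, C2 and C8 to C6, so joining its two ends closes a ring. The product as drawn holds a five-membered ring.

In the drawing, C6-C8 drops to a single bond, C3-C9 drops to a single bond, and C2-C3 rises to a double bond. C8-C2 is drawn as a single bond on both sides. In the reactant the formal positive charge stands on C2, which also carries an ethyl group. C3 holds a methoxy group. The methylene end C9 is doubly bonded to C3, and the methylene end C6 is doubly bonded to C8, which bears one hydrogen. In the product as drawn the formal positive charge stands on C8, the methoxy group stays on C3 and the ethyl group stays on C2. C6 and C9 are now methylene groups of the ring. The bonds to the ethyl group and to the methoxy group are drawn alike on both sides.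

Everything past this point comes from the calculation. Throughout, unless something else is named, an energy here is an electronic energy at B3LYP-D3(BJ)/def2-SVP in the gas phase, and a barrier is counted from the minimum at the reactant end of the path. Likewise, the bond orders are of Wiberg's kind, in the IAO basis. The path has a single stage.

The atoms to watch along the path are the two methylene ends, C6 and C9: at 25% of the stretch of the path in which the bonds change the electronic energy at B3LYP-D3(BJ)/def2-SVP in the gas phase is 3.8 kcal/mol above the minimum at the reactant end of the path, with C6-C9 at 2.51 Å (bond order 0.26).

Where does the transition state lie in that stretch? The transition state comes at 32% of the stretch of the path in which the bonds change. How high is the barrier at that point of the path? The climb comes out as a 4.0 kcal/mol barrier in electronic energy above the minimum at the reactant end of the path at B3LYP-D3(BJ)/def2-SVP in the gas phase. Beside it stands a 3.8 kcal/mol barrier in electronic energy above the minimum at the reactant end of the path at ωB97M-V/def2-TZVP//B3LYP-D3(BJ)/def2-SVP in the gas phase. How far has the bond change come at the transition state? Judged by how far the bond change has come at the transition state, 24% (under 40% early, over 60% late), the transition state is early; the per cent of the stretch says where it lies on the way, which is another measure. And where does the new bond between C6 and C9 reach half of its change? C6-C9 reaches half of its change at 52% of the stretch of the path in which the bonds change.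

The atoms to return to are again C6 and C9: at 100% of the stretch of the path in which the bonds change the electronic energy at B3LYP-D3(BJ)/def2-SVP in the gas phase is 31.2 kcal/mol below the minimum at the reactant end of the path, with C6-C9 at 1.60 Å (bond order 0.95). At 100% of that stretch the path is not yet at its end: the energy there lies 9.0 kcal/mol above the minimum at the product end of the path. The step carries a -40.2 kcal/mol reaction energy in electronic energy between the minima at the two ends of the path at B3LYP-D3(BJ)/def2-SVP in the gas phase.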